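Question: for the addition of `CC(=O)C#[N+][O-]` to `O=C/C=C/C(F)(F)F`, how far does the computed barrier depend on the level at which the energies are evaluated?

Start from the structures as drawn. In `CC(=O)[C:1]#[N+:6][O-:2]` the carbon C1 bears an acetyl group and is joined by a triple bond to N6, which carries a positive formal charge; O2 sits on N6 with a negative formal charge. In `O=C/[CH:9]=[CH:7]/C(F)(F)F` the double bond C9-C7 has an aldehyde group on C9 and a trifluoromethyl group on C7. The product `CC(=O)[C:1]1=[N:6][O:2][C@@H:7](C(F)(F)F)[C@@H:9]1C=O` holds these atoms in one ring. Two bonds form: C1-C9 forms and O2-C7 forms. C1-N6 drops to a double bond and C9-C7 drops to a single bond. At the saddle point the reacting atoms form a ring of five atoms.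

The saddle point and the minima on both sides were optimised at B3LYP-D3(BJ)/def2-SVP, and every other level is a single point on those structures. What does each of the other levels do to the barrier, and how high is the barrier at each of them? A convention comes before any energy: barriers are counted from the separated molecules; unless something else is named they are given in electronic energy, in the gas phase, at B3LYP-D3(BJ)/def2-SVP.

The shifts come next, one level at a time. With the basis set changed, set against B3LYP-D3(BJ)/def2-SVP, B3LYP-D3(BJ)/def2-TZVP//B3LYP-D3(BJ)/def2-SVP raises the barrier, counted from the separated molecules, by 3.9 kcal/mol, both in electronic energy in the gas phase. Turning to the next pair of levels, set against B3LYP-D3(BJ)/def2-SVP, M06-2X/6-31G(d)//B3LYP-D3(BJ)/def2-SVP raises the barrier, counted from the separated molecules, by 2.6 kcal/mol, both in electronic energy in the gas phase. Then, set against B3LYP-D3(BJ)/def2-SVP, M06-2X/def2-TZVP//B3LYP-D3(BJ)/def2-SVP raises the barrier, counted from the separated molecules, by 7.1 kcal/mol, both in electronic energy in the gas phase. For the remaining level, set against B3LYP-D3(BJ)/def2-SVP, PBE0-D3(BJ)/def2-SVP//B3LYP-D3(BJ)/def2-SVP moves the barrier, counted from the separated molecules, by 0.2 kcal/mol, which counts as about the same, both in electronic energy in the gas phase.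

Now the barriers themselves, in the same order of levels: keeping the structures of the saddle point and of the minima on both sides as B3LYP-D3(BJ)/def2-SVP gave them, the barrier in electronic energy above the separated molecules in the gas phase is 4.0 kcal/mol at B3LYP-D3(BJ)/def2-SVP, 7.9 kcal/mol at B3LYP-D3(BJ)/def2-TZVP, 6.6 kcal/mol at M06-2X/6-31G(d), 11.1 kcal/mol at M06-2X/def2-TZVP and 4.2 kcal/mol at PBE0-D3(BJ)/def2-SVP.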